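`COC(=O)CC[N:3](C)C.N#C[CH2:9][Br:2]`

The nitrogen N3 of `COC(=O)CCN(C)C` carries two methyl groups and a chain of two methylene groups that ends in the ester group. The carbon C9 of `N#C[CH2:9][Br:2]` is a methylene carbon that bears the cyano group and Br2. The reaction as drawn is `COC(=O)CC[N:3](C)C.N#C[CH2:9][Br:2]>>COC(=O)CC[N+:3](C)(C)[CH2:9]C#N.[Br-:2]`. The bond N3-C9 forms in this step and C9-Br2 breaks, so N3 ends with a formal positive charge and Br2 leaves as bromide.

As drawn, from left to right, this step is a Menshutkin reaction (an amine with an alkyl halide).

What should one expect for the barrier? The forecaster reasoned that the ester group two methylenes away would only slightly lower the energy of the nitrogen lone pair. The cyano group was expected to make C9 more electrophilic, and bromide was expected to be a good leaving group. The forecaster concluded that these features would make the step a fast one.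

What should one expect for the energy of the whole step? The forecaster reasoned that a strong carbon-nitrogen bond would be gained at the cost of a weaker carbon-bromine bond. It thought the continuum would stabilise the separated ions, and it expected the cyano group to trim the energy released somewhat. The forecaster expected a downhill step.

How high is the barrier, then? A number needs a convention first: barriers are counted from the separated molecules; unless something else is named they are given in electronic energy, in a conductor-like polarizable continuum model of acetonitrile, at ωB97M-V/def2-TZVP//B3LYP-D3(BJ)/ma-def2-SVP (with p functions on hydrogen); the geometries were optimised in that medium too. The calculation arrives at an 11.3 kcal/mol barrier in electronic energy above the separated molecules at ωB97M-V/def2-TZVP//B3LYP-D3(BJ)/ma-def2-SVP (with p functions on hydrogen) in a conductor-like polarizable continuum model of acetonitrile. The blind forecast of 17.0 kcal/mol for the barrier in electronic energy above the separated molecules at ωB97M-V/def2-TZVP//B3LYP-D3(BJ)/ma-def2-SVP (with p functions on hydrogen) in a conductor-like polarizable continuum model of acetonitrile lies 5.7 kcal/mol over the calculated value.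

Is that the only starting point for the count? The two partners also form a complex at the reactant end of the path, and that minimum is a zero of its own. The same saddle point then carries a 14.4 kcal/mol barrier in electronic energy above the complex of the two partners at ωB97M-V/def2-TZVP//B3LYP-D3(BJ)/ma-def2-SVP (with p functions on hydrogen) in a conductor-like polarizable continuum model of acetonitrile.

How far apart do the two zeros lie? Counted from the complex of the two partners the barrier in electronic energy at B3LYP-D3(BJ)/ma-def2-SVP (with p functions on hydrogen) in a conductor-like polarizable continuum model of acetonitrile is 4.9 kcal/mol higher than counted from the separated molecules. One caution: in a basis of this size each partner borrows the other's basis functions once the two are close, which lowers the complex and the transition state by a few kcal/mol against the separated molecules (basis-set superposition).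

What happens when the geometries stay and the method for the energies is exchanged? The barrier in electronic energy above the separated molecules in a conductor-like polarizable continuum model of acetonitrile, always with the saddle point and the minima on both sides as optimised at B3LYP-D3(BJ)/ma-def2-SVP (with p functions on hydrogen), comes to 2.8 kcal/mol at B3LYP-D3(BJ)/ma-def2-SVP (with p functions on hydrogen), 4.0 kcal/mol at B3LYP-D3(BJ)/def2-TZVP, 11.0 kcal/mol at ωB97X-D/def2-TZVP and 11.3 kcal/mol at ωB97M-V/def2-TZVP.

Where does the step lead? The step ends with a -19.4 kcal/mol reaction energy in electronic energy between the separate, relaxed molecules of the two sides at ωB97M-V/def2-TZVP//B3LYP-D3(BJ)/ma-def2-SVP (with p functions on hydrogen) in a conductor-like polarizable continuum model of acetonitrile. The blind forecast of -10.0 kcal/mol for the reaction energy in electronic energy between the separate, relaxed molecules of the two sides at ωB97M-V/def2-TZVP//B3LYP-D3(BJ)/ma-def2-SVP (with p functions on hydrogen) in a conductor-like polarizable continuum model of acetonitrile lies 9.4 kcal/mol over the calculated value. The path itself carries a -23.3 kcal/mol reaction energy in electronic energy between the minima at the two ends of the path at ωB97M-V/def2-TZVP//B3LYP-D3(BJ)/ma-def2-SVP (with p functions on hydrogen) in a conductor-like polarizable continuum model of acetonitrile. The geometry's own method gives a -24.2 kcal/mol reaction energy in electronic energy between the minima at the two ends of the path at B3LYP-D3(BJ)/ma-def2-SVP (with p functions on hydrogen) in a conductor-like polarizable continuum model of acetonitrile.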